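Which bonds does `COC[C:7]1([C:5](=O)[N:1]=[N+:8]=[N-:4])CCC1>>COC[C:7]1([N:1]=[C:5]=O)CCC1.[N:8]#[N:4]` ask you to make and break: C7-N1, C7-C5, N1-N8? The step drawn here, read from left to right, is a Curtius rearrangement. C7-N1 is the one new bond, and you lose two, C7-C5 and N1-N8. What are the molecules? On the left stands a single molecule, an acyl azide. Its ring is a cyclobutane, and C7 is the ring carbon that carries two groups outside the ring: a methoxymethyl group and the carbonyl carbon C5. C5 holds its oxygen by a double bond and is joined to N1 by a single bond. N1 belongs to the azide chain N1, N8, N4, drawn with double bonds throughout, with a formal positive charge on N8 and a formal negative charge on N4. On the right you have two molecules. One is an isocyanate, in which C7 carries N1 where it carried C5. C5-N1 rises to a double bond, and the chain runs from C7 through N1 and C5 to the oxygen. The other is dinitrogen, made of N8 and N4 alone. And the bond between those two atoms? N8-N4 is drawn double on the left and triple on the right, and both formal charges are gone. Each reaction energy is taken between the separate, relaxed molecules of the two sides; only the level of the energy changes: the geometries are those of B3LYP-D3(BJ)/def2-SVP; electronic energies in the gas phase are used throughout. The reaction energy of this step is -46.3 kcal/mol at B3LYP-D3(BJ)/def2-SVP, -56.4 kcal/mol at ωB97M-V/def2-TZVP; that is a shift of -10.1 kcal/mol. In this class, with 224 steps counted, the median shift is -9.1 kcal/mol, with eight of ten between -9.6 kcal/mol and -8.6 kcal/mol; among those counted, this step lies under that span. As to a further step of the class, its reaction energy at B3LYP-D3(BJ)/def2-SVP less 9.1 kcal/mol stands for the one at ωB97M-V/def2-TZVP, with a margin of 0.5 kcal/mol, that span's farthest reach from its median; such a margin covers the move from one level to the other and says nothing of the error left at the second. This step by the rule: -46.3 kcal/mol less 9.1 kcal/mol comes to -55.4 kcal/mol; the calculation at ωB97M-V/def2-TZVP has -56.4 kcal/mol; the difference, 1.0 kcal/mol, is outside the margin.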